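The ring `C1C[N+:2]([O-:5])=[CH:3]C1` has five atoms: N2 and C3 are ring neighbours joined by a double bond, N2 carries O5, and the formal charges are plus on N2 and minus on O5. The alkene `C/[CH:7]=[CH:1]/C` bears a methyl group on each of C7 and C1. The alkene `C/[CH:1]=[CH:7]/C=O` keeps the methyl group on C1 and bears a formyl group on C7. The methyl member runs as `C1C[N+:2]([O-:5])=[CH:3]C1.C/[CH:7]=[CH:1]/C>>C[C@@H:7]1[C@H:3]2CCC[N:2]2[O:5][C@H:1]1C`, the formyl member as `C1C[N+:2]([O-:5])=[CH:3]C1.C/[CH:1]=[CH:7]/C=O>>C[C@H:1]1[O:5][N:2]2CCC[C@H:3]2[C@@H:7]1C=O`. In each, C3-C7 and O5-C1 form, closing a new ring, while C3-N2 and C7-C1 each drop to a single bond. The one difference sits on C7, an atom that gains a bond, and C1 stands right next to it. What does exchanging methyl for formyl on C7 do to the barrier?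

Unless something else is named, an energy here is an electronic energy at ωB97M-V/def2-TZVP on geometries from B3LYP-D3(BJ)/def2-SVP in the gas phase and a barrier is counted from the separated molecules. In the calculation, going from the methyl member to the formyl member lowers the barrier in electronic energy above the separated molecules at ωB97M-V/def2-TZVP//B3LYP-D3(BJ)/def2-SVP in the gas phase by 8.5 kcal/mol, from 15.9 kcal/mol to 7.4 kcal/mol.

At the transition state of each member the reacting atoms form a ring of five atoms, and that of the formyl member is exo and s-trans. Bond orders are Wiberg bond orders in the IAO basis, at B3LYP-D3(BJ)/def2-SVP. Does the exchange on C7 reach the bond at C7, or the bond at its neighbour C1, and how evenly do the two new bonds form? C3-C7 ends on the changed atom, and its progress is the one to read here. By the calculation, C3-C7 has covered 42% of the way to its product bond order at the transition state of the methyl member, and C3-C7 has covered 37% of the way to its product bond order at the transition state of the formyl member. Then attention passes to O5-C1, the new bond at the neighbour of C7. The share of its change in bond order that O5-C1 has made at the transition state of the methyl member, 37%, is smaller than that at the transition state of the formyl member, 50%. For the pair of forming bonds, the mean share of their change in bond order that the two forming bonds have made at the transition state of the methyl member, 40%, and that at the transition state of the formyl member, 44%, are about the same. As for evenness, the synchronicity at the transition state of the formyl member, 0.84, is smaller than that at the transition state of the methyl member, 0.94. Along the path, the transition state of the methyl member is early, and the transition state of the formyl member is central.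

The step ends in the bicyclic products `C[C@H:7]1[C@H:1](C)[O:5][N:2]2CCC[C@H:3]12` and `C[C@H:1]1[O:5][N:2]2CCC[C@H:3]2[C@@H:7]1C=O`. The reaction energy in electronic energy between the separate, relaxed molecules of the two sides at ωB97M-V/def2-TZVP//B3LYP-D3(BJ)/def2-SVP in the gas phase for the methyl member, -34.5 kcal/mol, is lower than that for the formyl member, -29.9 kcal/mol. Does the progress of O5-C1 at the transition state go along with the barrier in this pair?

In this pair the lower barrier in electronic energy above the separated molecules at ωB97M-V/def2-TZVP//B3LYP-D3(BJ)/def2-SVP in the gas phase goes with the larger share of its change in bond order that O5-C1 has made at the transition state.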